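Start with the bonds that form and break in this step: `CSc1[nH]c2ccc(OC(F)(F)F)cc2c(=O)c1[C:1](C)=[O:6].[RuH:5]<-1<-2<-3<-4<-56(<-[cH]7[c]5(C)[cH]4[c]1([cH]3[c]72C)C)<-[NH2:3]CC[N]6S(=O)(c1ccc(C)cc1)=O>>CSc1[nH]c2ccc(OC(F)(F)F)cc2c(=O)c1[C@@H:1](C)[OH:6].[Ru:5]<-1<-2<-3<-4<-56([N](CC[NH:3]6)S(c6ccc(C)cc6)(=O)=O)<-[cH]6[c]5(C)[cH]4[c]1(C)[cH]3[c]62C`. In the drawing C1-H5 and O6-H3 form while Ru5-H5 and N3-H3 break. The drawing shows a transfer of two hydrogens, one from ruthenium and one from nitrogen, to a carbonyl group. Ru5 holds H5 directly and also holds N3, which carries H3. The acceptor is an acetyl group, with its C1-O6 carbonyl, on a six-membered ring that also bears a ring carbonyl and a methylthio group, and the fused benzene ring carries a trifluoromethoxy group. The ligands of Ru5 at the start include mesitylene and a tosylated ethylenediamine. The product is an alcohol with a defined stereocentre at C1, and the metal ends as an amido complex. The source of both geometries and energies is the neural network potential OrbMol v2. The two drawn molecules form a single complex at the start and at the end. In the arrangement computed, the aromatic ring on C1 faces the ring ligand of Ru5.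

The forecaster saw the structures, the type of step, the method and a remark on the start, and no number. The forecaster reasoned that the three-methyl arene ring made the hydride electron-rich, while the sulfonyl group on the amide nitrogen made the N3-H3 proton fairly acidic. It expected a concerted, asynchronous six-membered transfer with H5 moving ahead of H3. It judged C1 a good acceptor, with crowding twisting the acetyl group out of the ring plane and the trifluoromethoxy group adding a slight further pull. It reasoned that a stacking contact with the arene and a hydrogen bond from H3 to O6 would keep the barrier low, although the pre-organised start already held some of that stabilisation and crowding near the methylthio group cost a little. It weighed the loss of the carbonyl pi bond and the gain of two new bonds against the change from a saturated hydride complex to an unsaturated amido complex, and judged that these nearly cancelled. It expected the twisted ketone and a hydrogen bond from the new hydroxyl group to the amido nitrogen to tip the step slightly downhill. It placed the saddle point early to middle, with C1-H5 still long and Ru5-H5 only modestly stretched.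

Turn now to what the calculation found. The atoms Ru5, H5, C1, O6, H3 and N3 make up the six-membered ring to read first. At the saddle point C1-H5 reads 1.35 Å, and Ru5-H5 is 1.79 Å in the transition structure. The guess for C1-H5 in the transition state, 1.55 Å, lay 0.20 Å too long, and the forecast of 1.72 Å for Ru5-H5 at the saddle was 0.07 Å too short. At the saddle point O6-H3 is 1.65 Å, and N3-H3 comes to 1.05 Å at the transition state. At the transition state O6-C1 comes to 1.29 Å, and Ru5-N3 measures 2.13 Å at the transition state. The angle Ru5-H5-C1 measures 153° in the transition state, and at the saddle point the angle N3-H3-O6 comes to 149°. No bond lengths are given for the start and the end, as too few were checked. A stop on the way, at an ion pair in which only the hydride has moved, is not ruled out by this method, and it would mean a second saddle point. OrbMol v2 imitates ωB97M-V/def2-TZVPD, and a small network taught at this level on like steps corrected the electronic energies. Zero-point energy is left out of the electronic energies, while a hydrogen moves in this step. The scale is gas-phase electronic energy, from the starting form. The path passes over a saddle point 22.3 kcal/mol above the start. Only one starting conformer and arrangement of the partners was followed. The forecast of 8.0 kcal/mol for the barrier came out 14.3 kcal/mol too low. The step ends 8.2 kcal/mol above its start, which leaves an activation barrier of 14.1 kcal/mol for the way back. On end minus start the forecaster offered -2.0 kcal/mol, which is 10.2 kcal/mol too low. Just this one step of the cycle was computed.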